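`C/[CH:6]=[CH:3]\[CH2:4][O:8]/[CH:1]=[CH:7]/[N+](=O)[O-]`

Two bonds carry this rearrangement: C7-C6 forms and O8-C4 breaks. The starting material `C/[CH:6]=[CH:3]\[CH2:4][O:8]/[CH:1]=[CH:7]/[N+](=O)[O-]` is an allyl vinyl ether. O8 links the methylene carbon C4 to the vinylic carbon C1. C1 is doubly bonded to C7, which bears the nitro group. On the allyl side C4 is attached to C3, and C3 is doubly bonded to C6, which bears the methyl group. C7 and C6 are thus the two ends of a chain of six atoms that runs through C1, O8, C4 and C3. The remaining four bonds of that chain adjust to the exchange. C1-O8 rises to a double bond and becomes the aldehyde carbonyl. C4-C3 rises to a double bond and becomes the terminal vinyl group. C7-C1 drops to a single bond. C3-C6 drops to a single bond. The product `C[C@H:6]([CH:3]=[CH2:4])[C@@H:7]([N+](=O)[O-])[CH:1]=[O:8]` has two adjacent stereocentres, at C6 and C7. At the saddle point the reacting atoms form a ring of six atoms in a chair shape. This saddle point and the minima on both sides were optimised at B3LYP-D3(BJ)/def2-SVP in the gas phase; the other levels enter as single points on those geometries.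

How high is the barrier, and how does the number depend on the level that is named with it? The convention comes before any value: energies are given in electronic energy at B3LYP-D3(BJ)/def2-SVP in the gas phase, unless something else is named, and a barrier is counted from the reactant at its lowest located minimum.

The shifts are taken in the order of the level names, beginning with the one nearest in name to the geometry's own. In the calculation, going from B3LYP-D3(BJ)/def2-SVP to B3LYP/6-31G(d)//B3LYP-D3(BJ)/def2-SVP, in electronic energy in the gas phase, raises the barrier, counted from the reactant at its lowest located minimum, by 3.9 kcal/mol. With the same basis set and another functional, going from B3LYP-D3(BJ)/def2-SVP to M06-2X/6-31G(d)//B3LYP-D3(BJ)/def2-SVP, in electronic energy in the gas phase, raises the barrier, counted from the reactant at its lowest located minimum, by 7.0 kcal/mol. For the two remaining levels, going from B3LYP-D3(BJ)/def2-SVP to PBE0-D3(BJ)/def2-TZVP//B3LYP-D3(BJ)/def2-SVP, in electronic energy in the gas phase, raises the barrier, counted from the reactant at its lowest located minimum, by 3.3 kcal/mol. Finally, going from B3LYP-D3(BJ)/def2-SVP to ωB97X-D/def2-TZVP//B3LYP-D3(BJ)/def2-SVP, in electronic energy in the gas phase, raises the barrier, counted from the reactant at its lowest located minimum, by 6.7 kcal/mol.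

What do the barriers themselves come to? In the same order of levels, with the saddle point and the minima on both sides kept as optimised at B3LYP-D3(BJ)/def2-SVP, the barrier in electronic energy above the reactant at its lowest located minimum in the gas phase comes to 25.1 kcal/mol at B3LYP-D3(BJ)/def2-SVP, 29.0 kcal/mol at B3LYP/6-31G(d), 32.2 kcal/mol at M06-2X/6-31G(d), 28.4 kcal/mol at PBE0-D3(BJ)/def2-TZVP and 31.8 kcal/mol at ωB97X-D/def2-TZVP.

What does the step release or cost between reactant and product? The optimisation level yields a -11.6 kcal/mol reaction energy in electronic energy between the separate, relaxed molecules of the two sides at B3LYP-D3(BJ)/def2-SVP in the gas phase. The single points then give a -7.7 kcal/mol reaction energy in electronic energy between the separate, relaxed molecules of the two sides at B3LYP/6-31G(d)//B3LYP-D3(BJ)/def2-SVP in the gas phase. Next stands a -12.2 kcal/mol reaction energy in electronic energy between the separate, relaxed molecules of the two sides at M06-2X/6-31G(d)//B3LYP-D3(BJ)/def2-SVP in the gas phase. The fourth level has a -10.3 kcal/mol reaction energy in electronic energy between the separate, relaxed molecules of the two sides at PBE0-D3(BJ)/def2-TZVP//B3LYP-D3(BJ)/def2-SVP in the gas phase. The series closes with a -12.0 kcal/mol reaction energy in electronic energy between the separate, relaxed molecules of the two sides at ωB97X-D/def2-TZVP//B3LYP-D3(BJ)/def2-SVP in the gas phase.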